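Let us put the two reactions on the board, the cyanomethyl one `c1ccc([C:1]#[N+:7][S-:9])cc1.N#CC[CH:4]=[CH2:2]>>N#CC[C@@H:4]1[C:1](c2ccccc2)=[N:7][S:9][CH2:2]1` and beside it the methylthio one `c1ccc([C:1]#[N+:7][S-:9])cc1.CS[CH:4]=[CH2:2]>>CS[C@@H:4]1[C:1](c2ccccc2)=[N:7][S:9][CH2:2]1`. The molecule they share is `[S-:9][N+:7]#[C:1]c1ccccc1`: a phenyl ring on C1, C1 joined to N7 by a triple bond, and N7 carrying S9, with a formal plus on N7 and a formal minus on S9. The alkene is where the two part ways. In `[CH2:2]=[CH:4]CC#N` we see C4 carrying a methylene that leads on to a cyano group, and in `[CH2:2]=[CH:4]SC` we see C4 carrying a sulfur with a methyl group on it. C2 is a bare methylene end in both. We draw the same two new bonds each time: C1-C4 forms and S9-C2 forms, closing a ring. The varied group stands on C4, an atom that gains a bond. In the cyanomethyl member the cyano group is one carbon removed from C4, and in the methylthio member the sulfur is bonded directly to C4.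

What would we say from these drawings alone? The forecaster reasoned that the methylthio group would push electron density onto C2. It argued that S9 would then have to bond to the carbon where that density had piled up. The forecaster judged that this mismatch should cost energy. It also thought that the methylthio alkene would have to give up part of its donation on the way to the transition state. The cyanomethyl alkene was expected to be almost unperturbed, with a remote cyano group that should suit the sulfur end of the dipole. The forecaster expected the cyanomethyl member to have the lower barrier, and it guessed a size for the gap.

Here the level is ωB97M-V/def2-TZVP//B3LYP-D3(BJ)/def2-SVP in the gas phase, energies are told in electronic energy and a barrier is measured from the separated molecules, save where something else is named. On the ordering of the two members, the blind forecast that the cyanomethyl member would have the lower barrier holds: the barrier in electronic energy above the separated molecules at ωB97M-V/def2-TZVP//B3LYP-D3(BJ)/def2-SVP in the gas phase for the cyanomethyl member, 9.3 kcal/mol, is lower than that for the methylthio member, 11.1 kcal/mol. The blind forecast of 2.0 kcal/mol for the gap by which the cyanomethyl member would lie below the other, both barriers taken in electronic energy above the separated molecules at ωB97M-V/def2-TZVP//B3LYP-D3(BJ)/def2-SVP in the gas phase, came out 0.2 kcal/mol too large, which counts as a hit. Read from one member to the other, the barrier in electronic energy above the separated molecules at ωB97M-V/def2-TZVP//B3LYP-D3(BJ)/def2-SVP in the gas phase of the cyanomethyl member lies 1.8 kcal/mol below that of the methylthio member.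

Now we turn to the transition states. By bond order is meant the Wiberg bond order in the IAO basis, by charge the IAO charge, at B3LYP-D3(BJ)/def2-SVP. The group stands on C4. The bond to ask about next is C1-C4, and beside it S9-C2, the other new bond. How far has each come? At the transition state of the cyanomethyl member, S9-C2 and C1-C4 are about equally far along. And at the transition state of the methylthio member, S9-C2 and C1-C4 are about equally far along. Along the path as a whole, the transition state is early in both members. The two members are about the same in the mean share of their change in bond order that the two forming bonds have made, the charge on C1, the charge on C2 and the synchronicity, all at the transition state.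

Two atoms are left for us to look at, C4 and S9. On C4, the carbon that bears the group, the charge on C4 at the transition state of the methylthio member, -0.28 e, is more negative than that at the transition state of the cyanomethyl member, -0.17 e. S9 is the other terminus of the dipole, bonded to N7 and closing onto C2. Here the charge on S9 at the transition state of the cyanomethyl member, 0.07 e, is more positive than that at the transition state of the methylthio member, 0.04 e.

Where does the step end? On the product side, the reaction energy in electronic energy between the separate, relaxed molecules of the two sides at ωB97M-V/def2-TZVP//B3LYP-D3(BJ)/def2-SVP in the gas phase for the methylthio member, -50.3 kcal/mol, is higher than that for the cyanomethyl member, -52.1 kcal/mol.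

One last pair of barriers remains on our board. The cyanomethyl member has a 5.0 kcal/mol barrier in electronic energy above the separated molecules at B3LYP-D3(BJ)/def2-SVP in the gas phase for the cyanomethyl member. The methylthio member shows a 6.0 kcal/mol barrier in electronic energy above the separated molecules at B3LYP-D3(BJ)/def2-SVP in the gas phase for the methylthio member.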